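I start with the step as drawn: `COc1ccc(/[C:3](=[CH:2]/[CH:4]=[N:7]/C)[CH3:1])cc1>>COc1ccc([C:3](/[CH:2]=[CH:4]\[NH:7]C)=[CH2:1])cc1`. C1 is a methyl carbon, and it sits on C3. C3 also carries a benzene ring with a methoxy group para to it. C3 is double-bonded to C2. C2 is joined to C4, and C4 is double-bonded to N7. N7 bears a methyl group and has no hydrogen on the left side. On the right side it has H1. That fixes the job. H1-C1 breaks. H1-N7 forms. C1-C3 rises to a double bond. C2-C4 rises to a double bond. C3-C2 drops to a single bond. C4-N7 drops to a single bond.

As drawn, from left to right, this step is a [1,5] sigmatropic shift of hydrogen from a methyl group, cis to the imine carbon and facing the lone pair of nitrogen, to the nitrogen of a 1-azadiene, giving a dienamine.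

Now I set down what was expected from these structures alone. The forecaster reasoned that H1 would leave C1 just as N7 received it. It reasoned that the two bonds would change together. No intermediate should appear, and the path should run in one stage through a single transition state. The forecaster argued that the hydrogen should sit roughly midway between C1 and N7 there. The forecaster judged that the conjugated imine and the dienamine should be close in stability. From that it concluded that the transition state should be central. The forecaster thought that a strong bond at a methyl carbon would have to be stretched a good deal. It expected the nitrogen to lessen that cost somewhat compared with an all-carbon chain. It guessed a figure for the barrier from this.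

I will track two bonds along the path, H1-C1 and H1-N7. I fix my terms now. By bond order is meant the Wiberg bond order in the IAO basis. The setting, unless another is named: electronic energy, B3LYP-D3(BJ)/def2-SVP, the gas phase, with a barrier measured from the minimum at the reactant end of the path.

I look at H1-N7 and H1-C1. 5% of the way along the stretch of the path in which the bonds change, the electronic energy at B3LYP-D3(BJ)/def2-SVP in the gas phase lies 9.8 kcal/mol above the minimum at the reactant end of the path; H1-N7 measures 1.94 Å (bond order 0.05), H1-C1 measures 1.10 Å (0.89).

Where does the transition state lie? The transition state lies at 48% of the stretch of the path in which the bonds change. The blind forecast that the transition state would be central holds: judged by how far the bond changes have come at the transition state, 53% on average (under 40% early, over 60% late), the transition state is central; the per cent of the stretch says where it lies on the way, which is another measure.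

How do H1-C1 and H1-N7 stand against each other at that point? H1-C1 and H1-N7 are about equally far along at the transition state. As for the sequence, the blind forecast that the two bonds would change together along the path is left without a verdict here.

How high is the climb? The calculation gives a 29.6 kcal/mol barrier in electronic energy above the minimum at the reactant end of the path at ωB97M-V/def2-TZVP//B3LYP-D3(BJ)/def2-SVP in the gas phase. Beside it stands a 26.5 kcal/mol barrier in electronic energy above the minimum at the reactant end of the path at B3LYP-D3(BJ)/def2-SVP in the gas phase. The blind forecast of 33.0 kcal/mol for the barrier in electronic energy above the minimum at the reactant end of the path at B3LYP-D3(BJ)/def2-SVP in the gas phase proved 6.5 kcal/mol too high.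

Back to H1-N7 and H1-C1. 74% of the way along the stretch of the path in which the bonds change, the electronic energy at B3LYP-D3(BJ)/def2-SVP in the gas phase lies 16.6 kcal/mol above the minimum at the reactant end of the path; H1-N7 measures 1.04 Å (bond order 0.78), H1-C1 measures 1.77 Å (0.10).

At 74% of that stretch the path is not yet at its end: the energy there lies 11.7 kcal/mol above the minimum at the product end of the path. The step has a reaction energy that comes to 4.9 kcal/mol in electronic energy between the minima at the two ends of the path at B3LYP-D3(BJ)/def2-SVP in the gas phase.

The blind forecast that the path would run in one stage holds: the path runs in one stage.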